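`C[C:8]1=[C:3](C)[C@@H:1](c2cccnc2)[C:5]1=O`

Which of the bonds C5-C1, C5-C8, C3-C1 and C8-C3 break or change their order in `C[C:8]1=[C:3](C)[C@@H:1](c2cccnc2)[C:5]1=O>>C[C:8](/[C:3](C)=[CH:1]/c1cccnc1)=[C:5]=O`, and what barrier does the step have when it is calculated in two ways? The step drawn here, read from left to right, is an electrocyclic ring opening of a cyclobutenone to a vinylketene. The reactant `C[C:8]1=[C:3](C)[C@@H:1](c2cccnc2)[C:5]1=O` holds a four-membered ring of carbon atoms, running C1, C3, C8, C5 and back to C1. C5 is the carbonyl carbon of that ring and carries the carbonyl oxygen as its one substituent. C3 and C8 are the two alkene carbons of the ring, and each bears a methyl group. C1 is the saturated ring carbon: it bears one hydrogen and a pyridine ring, joined through the carbon next but one to the ring nitrogen, and it is the one stereocentre of the reactant. One bond has to break, the ring bond C5-C1, and no pair of atoms that stood apart becomes bonded. Three bonds change their order as drawn. C5-C8 rises to a double bond, C3-C1 rises to a double bond, and C8-C3 drops to a single bond. The pyridine ring and the two methyl groups lie outside these changes, and reactant and product are isomers. The product `C[C:8](=[C:5]=O)/[C:3](C)=[CH:1]/c1cccnc1` is an open chain with two new features: the cumulated double bonds that run from C8 through C5 to the oxygen, and the alkene C3-C1. C5 now bears only C8 and the oxygen. C1 now bears its hydrogen and the pyridine ring on an alkene carbon, with no stereocentre left in the molecule, and across C3-C1 the pyridine ring and C8 are drawn trans. Gas phase, electronic energies, barriers from the minimum at the reactant end of the path; the geometries come from B3LYP-D3(BJ)/def2-SVP. Between B3LYP-D3(BJ)/def2-SVP and ωB97M-V/def2-TZVP this step's barrier moves by +4.5 kcal/mol: from 22.7 kcal/mol to 27.2 kcal/mol. Of its class 91 steps are computed alike: for them that move has a median of +4.1 kcal/mol, and eight of ten lie between +2.9 kcal/mol and +5.2 kcal/mol: this step lies inside that span. The barrier at B3LYP-D3(BJ)/def2-SVP with the class's median added came within 1.2 kcal/mol of the barrier at ωB97M-V/def2-TZVP in eight of ten or more of these steps: allow for as much on a next step of the class. For this step too the sum came within the allowance: 26.8 kcal/mol, 0.4 kcal/mol from its barrier at ωB97M-V/def2-TZVP.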